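What does "the barrier" of this step mean, when I keep meeting several numbers for it?

Begin with the ring of five atoms in which the bonds change, and read it off the reaction as drawn: `C[CH:9]=[N+:6]=[N-:7].C[C:1](C)=[N:3]C1CC1>>C[C@@H:9]1[N:6]=[N:7][N:3](C2CC2)[C:1]1(C)C`. Walk around that ring: C9, N6, N7, N3, C1, and back to C9. In `C[CH:9]=[N+:6]=[N-:7]`, N6 carries the positive formal charge and N7 the negative one, and C9 bears a methyl group and a hydrogen. In `C[C:1](C)=[N:3]C1CC1`, C1 bears two methyl groups, N3 bears a cyclopropyl group, and a double bond joins the two atoms. Two bonds form: C9-C1 closes one side of the ring and N7-N3 closes the other. C9-N6 drops to a single bond, and C1-N3 drops to a single bond. As drawn, from left to right, this step is a 1,3-dipolar cycloaddition of a diazo compound to an imine.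

So what is open? How high does the path climb to the saddle point of this step? From which starting point is that climb counted? And what happens to the number when the same structures go to other levels of theory?

Any energy needs a convention, so here is ours. Unless something else is named, an energy here is an electronic energy at ωB97M-V/def2-TZVP on geometries from B3LYP-D3(BJ)/def2-SVP in the gas phase and a barrier is counted from the separated molecules. For the saddle point of this step the calculation finds a barrier of 20.7 kcal/mol at ωB97M-V/def2-TZVP//B3LYP-D3(BJ)/def2-SVP in the gas phase, in electronic energy, above the separated molecules.

Now the starting point of the count. The two partners also form a complex, a minimum at the reactant end of the path. Counting from that complex, the same saddle point carries a barrier of 24.7 kcal/mol at ωB97M-V/def2-TZVP//B3LYP-D3(BJ)/def2-SVP in the gas phase, in electronic energy, above the complex of the two partners. Both numbers belong to one saddle point, and the zero is what differs between them. The level used for the geometries offers the same comparison of the two zeros. Counted from the complex of the two partners the barrier in electronic energy at B3LYP-D3(BJ)/def2-SVP in the gas phase is 5.4 kcal/mol higher than counted from the separated molecules. Keep basis-set superposition in mind: with a double-zeta basis, partners that sit close use each other's basis functions, so the complex and the saddle point both come out a few kcal/mol too low relative to the separated molecules.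

Next comes the level of theory. Keep the structures as they are, and change the method that supplies the energy. One set of structures, the saddle point and the minima on both sides as optimised at B3LYP-D3(BJ)/def2-SVP, gives a barrier in electronic energy above the separated molecules in the gas phase of 17.8 kcal/mol at B3LYP-D3(BJ)/def2-SVP, 16.3 kcal/mol at B3LYP-D3(BJ)/6-31G(d), 20.6 kcal/mol at ωB97X-D/def2-SVP and 20.7 kcal/mol at ωB97M-V/def2-TZVP. Take the level of the geometries as the reference. Set against it, going from B3LYP-D3(BJ)/def2-SVP to B3LYP-D3(BJ)/6-31G(d)//B3LYP-D3(BJ)/def2-SVP, in electronic energy in the gas phase, lowers the barrier, counted from the separated molecules, by 1.5 kcal/mol. On the same reference, going from B3LYP-D3(BJ)/def2-SVP to ωB97X-D/def2-SVP//B3LYP-D3(BJ)/def2-SVP, in electronic energy in the gas phase, raises the barrier, counted from the separated molecules, by 2.8 kcal/mol.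

Where does the step lead? The path ends at the five-membered ring of `C[C@@H]1N=NN(C2CC2)C1(C)C`. The step has a reaction energy of -26.0 kcal/mol at ωB97M-V/def2-TZVP//B3LYP-D3(BJ)/def2-SVP in the gas phase, in electronic energy, between the minima at the two ends of the path. The same step shows a reaction energy of -20.2 kcal/mol at B3LYP-D3(BJ)/def2-SVP in the gas phase, in electronic energy, between the minima at the two ends of the path.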